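Let us begin with what is drawn on the board. The reactant `[H]/[N:5]=[C:2](/N)N[C:4](=O)[O:6]C` is an open chain. C2 carries three nitrogens: the imine nitrogen N5 with its hydrogen, a free amino group, and the bridging nitrogen that leads on to C4. C4 is a carbonyl carbon; besides its carbonyl oxygen and the bridging nitrogen it holds O6, and O6 bears a methyl group. In the product `C[O:6][NH:5][C@@:2]1(N)N[C:4]1=O` we find a ring of three atoms made of C2, the bridging nitrogen and C4, and the methoxy group now sits on N5.

So the list of changes is short. C4-C2 forms and closes the small ring. C4-O6 breaks. O6-N5 forms. C2-N5 drops to a single bond. The four reacting atoms C2, C4, O6 and N5 make up a ring of four atoms at the transition state.

What would one say from the structures alone? The forecaster reasoned that closing a three-membered ring and moving the methoxy group across the fragment should be costly, so that the barrier would be very high. It reasoned that the product, a small ring with a weak nitrogen-oxygen bond, should lie well above the reactant, so that the saddle would come late. The forecaster pictured C2 attacking C4 and expelling the methoxy group, so that C4-O6 would change before O6-N5. It thought that the displaced methoxy group would then swing over to N5 in a recapture of its own, which would give a path in two stages through one saddle.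

Now we walk along the path, and we need two conventions for that. On the energies, what follows is electronic energy at B3LYP-D3(BJ)/def2-SVP in the gas phase wherever nothing else is named, with each barrier counted from the minimum at the reactant end of the path. On the bonds, by bond order is meant the Wiberg bond order in the IAO basis.

We look at the four reacting atoms at the start of the stretch, asking where O6 stands between C4 and N5 and how close C2 is to C4: at 1% of the stretch of the path in which the bonds change the electronic energy at B3LYP-D3(BJ)/def2-SVP in the gas phase is 49.2 kcal/mol above the minimum at the reactant end of the path, with C4-C2 at 2.07 Å (bond order 0.05), O6-N5 at 2.31 Å (0.02), C4-O6 at 1.51 Å (0.94).

The next place to look is the top of the profile, with the same three bonds in view. There, at 64% of that stretch the energy is 131.9 kcal/mol, with C4-C2 at 1.63 Å (bond order 0.58), O6-N5 at 1.89 Å (0.51), C4-O6 at 1.96 Å (0.36). On the two bonds at C4, at the transition state, C4-C2 and C4-O6 are about equally far along.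

Where does each bond pass its midpoint? For the ester bond, C4-O6 reaches half of its change at 50% of the stretch of the path in which the bonds change. For the ring closure, C4-C2 reaches half of its change at 56% of that stretch, and for the bond to nitrogen, O6-N5 reaches half of its change at 63% of that stretch. On the sequence of the two bonds at O6: the blind forecast that C4-O6 would change before O6-N5 along the path has the numbers leaning in its favour: they put C4-O6 ahead, though not by enough on every measure for a firm call. On the shape of the path: the forecast that the path would run in two stages does not hold: the path runs in one stage. On the place of the saddle: the forecast that the transition state would be late holds: judged by how far the bond changes have come, the transition state is late.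

How high is the climb? The calculation gives a barrier of 131.9 kcal/mol in electronic energy above the minimum at the reactant end of the path at B3LYP-D3(BJ)/def2-SVP in the gas phase. With the second functional on the same geometries the calculation gives a barrier of 137.5 kcal/mol in electronic energy above the minimum at the reactant end of the path at ωB97M-V/def2-TZVP//B3LYP-D3(BJ)/def2-SVP in the gas phase. On the height: the blind forecast of 72.0 kcal/mol for the barrier in electronic energy above the minimum at the reactant end of the path at B3LYP-D3(BJ)/def2-SVP in the gas phase came out 59.9 kcal/mol too low.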